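`C/[N:5]=[CH:6]/[CH-:4][N+:7]#[C:3]c1ccc(C#N)cc1`

What does swapping the group on C3 do to the barrier of this ring closure, and which other quantity changes from member to member alongside it?

Take the 4-cyanophenyl member as the drawn case: `C/[N:5]=[CH:6]/[CH-:4][N+:7]#[C:3]c1ccc(C#N)cc1>>C[n:5]1[cH:6][cH:4][n:7][c:3]1-c1ccc(C#N)cc1`. Reading along the open chain, C3 is triply bonded to N7, N7 is joined to C4, C4 to C6, and C6 is double-bonded to N5, which carries a methyl group. All seven members share this chain and one drawn new bond: C3-N5 forms, and the chain closes on itself. The product of every member has a five-membered ring with two nitrogen atoms in it. In that ring as drawn, C4-C6 rises to a double bond, C6-N5 drops to a single bond, and C3-N7 goes from a triple bond to a double bond.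

What varies sits on C3 itself, the carbon that takes the new bond. The rest of the chain stays the same throughout. As drawn, the members fall into three groups. The ethyl member `CC[C:3]#[N+:7][CH-:4]/[CH:6]=[N:5]/C` stands alone, with a saturated carbon on C3. The 3-pyridyl member `C/[N:5]=[CH:6]/[CH-:4][N+:7]#[C:3]c1cccnc1` has a six-membered ring on C3 with a nitrogen atom in that ring. The others carry a benzene ring on C3. The 2-methoxyphenyl member `C/[N:5]=[CH:6]/[CH-:4][N+:7]#[C:3]c1ccccc1OC` has its methoxy group on the ring carbon next to the one bonded to C3, while the 4-cyanophenyl, 4-(methoxycarbonyl)phenyl, 4-methylphenyl and 4-methoxyphenyl members have their groups opposite that carbon. Note the pair here: one methoxy group, two places on the ring.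

Do those two methoxy placements share a barrier? Does the ethyl member stand with the ring-bearing members? What follows is electronic energy at ωB97M-V/def2-TZVP on geometries from B3LYP-D3(BJ)/def2-SVP in the gas phase, with each barrier counted from the minimum at the reactant end of the path, wherever nothing else is named. In rising order of the barrier in electronic energy above the minimum at the reactant end of the path at ωB97M-V/def2-TZVP//B3LYP-D3(BJ)/def2-SVP in the gas phase: the 3-pyridyl member, 0.7 kcal/mol, and the 4-cyanophenyl member, 0.7 kcal/mol, and the 4-(methoxycarbonyl)phenyl member, 0.8 kcal/mol, and the 4-methylphenyl member, 0.9 kcal/mol, and the 2-methoxyphenyl member, 1.2 kcal/mol, and the ethyl member, 1.4 kcal/mol, about the same; the 4-methoxyphenyl member, 4.0 kcal/mol. The seven members span a range of 3.3 kcal/mol between the lowest and the highest value of the barrier in electronic energy above the minimum at the reactant end of the path at ωB97M-V/def2-TZVP//B3LYP-D3(BJ)/def2-SVP in the gas phase in the series.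

Now the reaction energy: does it change from member to member along with the barrier? In rising order of the reaction energy in electronic energy between the minima at the two ends of the path at ωB97M-V/def2-TZVP//B3LYP-D3(BJ)/def2-SVP in the gas phase: the 3-pyridyl member, -68.0 kcal/mol, and the 4-cyanophenyl member, -67.9 kcal/mol, and the 4-(methoxycarbonyl)phenyl member, -67.5 kcal/mol, and the 4-methylphenyl member, -67.4 kcal/mol, about the same; the ethyl member, -65.7 kcal/mol; the 2-methoxyphenyl member, -64.6 kcal/mol, and the 4-methoxyphenyl member, -64.6 kcal/mol, about the same.

Next, where does the saddle point sit on the path? The bond orders are of Wiberg's kind, in the IAO basis, at B3LYP-D3(BJ)/def2-SVP. In the calculation, the transition state is early in all seven members.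

One geometric quantity is left to check: how far apart are C3 and N5 at the saddle point in each member? In rising order of the length of C3-N5 at the transition state: the 2-methoxyphenyl member, 2.59 Å, and the ethyl member, 2.59 Å, about the same; the 4-methylphenyl member, 2.63 Å, and the 4-(methoxycarbonyl)phenyl member, 2.64 Å, and the 4-cyanophenyl member, 2.64 Å, and the 4-methoxyphenyl member, 2.64 Å, and the 3-pyridyl member, 2.65 Å, about the same.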